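`O=[S:5]1(=O)[CH2:4][CH:6]=[CH:9][C@@H:7]1c1ccc(F)cc1`

Start at S5, everybody: it carries two oxygens and sits between two carbons, C4, a methylene, and C7, which bears one hydrogen and a para-fluorophenyl group. Next to those two carbons stand C6 and C9, each with one hydrogen, joined to each other by a double bond. Write the step out and you have `O=[S:5]1(=O)[CH2:4][CH:6]=[CH:9][C@@H:7]1c1ccc(F)cc1>>O=[S:5]=O.Fc1ccc(/[CH:7]=[CH:9]/[CH:6]=[CH2:4])cc1`. The step drawn here, read from left to right, is a cheletropic loss of sulfur dioxide from a 3-sulfolene to a diene. What is the molecule on the left? It is a five-membered cyclic sulfone. In your drawing, C7 is a stereocentre. What stands on the right? You have two separate molecules: sulfur dioxide, which is S5 with its two oxygens, and an open-chain diene with a methylene end at C4 and the fluorophenyl group at C7. Which bonds are gone? C4-S5 breaks and C7-S5 breaks. Which are new? Between atoms that were apart, you find none on the product side; what you find is C4-C6, which rises to a double bond, and C9-C7, which rises to a double bond, while C6-C9 drops to a single bond. In the diene, C9-C7 is drawn trans, with the fluorophenyl group and C6 on opposite sides. Both levels are run on one set of geometries, from B3LYP-D3(BJ)/def2-SVP; the energies are electronic, in the gas phase; a reaction energy is the difference between the separate, relaxed molecules of the two sides. The reaction energy of this step is 12.4 kcal/mol at M06-2X/def2-TZVP, 13.8 kcal/mol at ωB97M-V/def2-TZVP: the reaction energy shifts by +1.4 kcal/mol. Among the 493 steps counted for this class, the same change of level shifts the reaction energy by +0.8 kcal/mol in the median, by +0.4 kcal/mol to +1.5 kcal/mol in eight of ten; this step is among those counted and lies inside that span. With a further step of this class in hand, the reaction energy at ωB97M-V/def2-TZVP is estimated as the one at M06-2X/def2-TZVP plus 0.8 kcal/mol, give or take 0.7 kcal/mol, as far as that span reaches from the median; the margin is on the shift between the two levels alone, not on how accurate either level is. Worked on this step, 12.4 kcal/mol plus 0.8 kcal/mol makes 13.2 kcal/mol; at ωB97M-V/def2-TZVP the calculation gives 13.8 kcal/mol; the two values lie 0.6 kcal/mol apart, inside the margin.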